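In `N[O:5][CH3:3].C/[CH:8]=[CH:4]\O>>C[C@@H:8]([O:5]N)[C@H:4](O)[CH3:3]`, the bonds to be made are C3-C4 and O5-C8, and the bond to be broken is C3-O5. A carbon-carbon bond forms, a carbon-oxygen bond forms, a carbon-oxygen bond breaks and a carbon-carbon double bond becomes a single bond: this pattern the step shares with the other members of its class, steps that start from two molecules, all from a public data set, all recomputed alike. The class takes in which changing bonds share an atom and leaves out all else in a structure; in size the members go up to 10 non-hydrogen atoms. The molecule `[CH3:3][O:5]N` is methoxyamine: O5 links the methyl carbon C3 to an amino nitrogen, and O5 carries no hydrogen. The other molecule, `C/[CH:8]=[CH:4]\O`, is an enol with three carbons in its chain and its double bond between C4 and C8. C4 carries the hydroxyl group and one hydrogen; C8 carries a methyl group and one hydrogen, and as drawn that methyl group and the hydroxyl group stand cis across the double bond. The methoxyamine adds across that double bond in a split fashion: its methyl carbon C3 ends on C4, its oxygen O5 ends on C8, and C4-C8 drops to a single bond. At the saddle point, the reacting atoms form a ring of four atoms, in the order C3, O5, C8, C4. The product `[CH3:3][C@@H:4](O)[C@@H:8](C)[O:5]N` is a four-carbon chain: C4 now bears the new methyl group, and C8 now bears the aminooxy group through O5. Each of these two carbons is a stereocentre, drawn with a defined configuration. Geometries from B3LYP-D3(BJ)/def2-SVP; on them electronic energies in the gas phase, barriers from the separated molecules. The barrier of this step: 69.9 kcal/mol at B3LYP-D3(BJ)/def2-SVP; 79.8 kcal/mol at ωB97M-V/def2-TZVP; the move, +9.9 kcal/mol. That move has a median of +5.3 kcal/mol in its class (179 steps computed alike) and runs from +2.7 kcal/mol to +9.2 kcal/mol in eight of ten: this step lies over the upper end of that span. For a next step computed alike expect the barrier at ωB97M-V/def2-TZVP within 3.9 kcal/mol of its barrier at B3LYP-D3(BJ)/def2-SVP plus the class's median: eight of ten or more of the counted steps lay inside. Taken as it is, this step's barrier at B3LYP-D3(BJ)/def2-SVP misses the one at ωB97M-V/def2-TZVP by 9.9 kcal/mol; with the median added the sum reads 75.2 kcal/mol and misses by 4.6 kcal/mol: outside the allowance. The 179 steps counted include this step.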